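Bonds to break in `CO[C:9]1=[CH:3][CH:7]=[C:4](C)[CH2:6][S:2](=O)(=O)[CH2:10]1>>CO[C:9](/[CH:3]=[CH:7]\[C:4](C)=[CH2:6])=[CH2:10].O=[S:2]=O`: C6-S2 and C10-S2, and no new pair of atoms gets bonded. As drawn, from left to right, this step is a cheletropic loss of sulfur dioxide from a 2,7-dihydrothiepine 1,1-dioxide to a hexa-1,3,5-triene whose middle double bond is cis along the chain. The reactant `CO[C:9]1=[CH:3][CH:7]=[C:4](C)[CH2:6][S:2](=O)(=O)[CH2:10]1` is a seven-membered ring, running C9, C3, C7, C4, C6, S2, C10 and back to C9. S2 is a sulfone sulfur with two oxygens, and its two ring neighbours are the methylene carbons C6 and C10. C9 carries the methoxy group and is double-bonded to C3. C4 carries the methyl group and is double-bonded to C7. C3 and C7 bear one hydrogen each and are joined by a single bond. S2 leaves with its two oxygens as `O=S=O`, and the open chain `[CH2:6]=[C:4](C)/[CH:7]=[CH:3]\[C:9](=[CH2:10])OC` stays behind. In that chain C6-C4 rises to a double bond, C7-C3 rises to a double bond and C9-C10 rises to a double bond, while C4-C7 drops to a single bond and C3-C9 drops to a single bond. C6 and C10 are now the two terminal methylene ends of the chain, each bonded to carbon alone. Geometries from B3LYP-D3(BJ)/def2-SVP; on them electronic energies in the gas phase, barriers from the reactant at its lowest located minimum. 19.4 kcal/mol at B3LYP-D3(BJ)/def2-SVP, 36.2 kcal/mol at ωB97M-V/def2-TZVP: this step's barrier moves by +16.8 kcal/mol between the two. In its class, 109 steps computed alike, the same change comes to +16.9 kcal/mol in the median and to between +16.1 kcal/mol and +17.3 kcal/mol in eight of ten: this step lies inside that span. What carries over to a next step computed alike is the barrier at B3LYP-D3(BJ)/def2-SVP plus the class's median, with an allowance of 0.8 kcal/mol, as an estimate of the barrier at ωB97M-V/def2-TZVP: it held in eight of ten or more of these steps. This step's own barriers, 19.4 kcal/mol at B3LYP-D3(BJ)/def2-SVP and 36.2 kcal/mol at ωB97M-V/def2-TZVP, differ by 16.8 kcal/mol; once the median is added the distance is 0.1 kcal/mol (the sum: 36.3 kcal/mol): within the allowance. None of the 109 steps counted is this step.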